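`C[B:1](C)[C@H:5]1[CH:2]=[CH:9][CH:4]=[C:7]1c1cccc(Cl)c1`

Take two bonds at boron, B1-C2, which has to be made, and B1-C5, which has to be broken, and find them in the reaction as drawn: `C[B:1](C)[C@H:5]1[CH:2]=[CH:9][CH:4]=[C:7]1c1cccc(Cl)c1>>C[B:1](C)[C@@H:2]1[CH:5]=[C:7](c2cccc(Cl)c2)[CH:4]=[CH:9]1`. The step drawn here, read from left to right, is a [1,5]-sigmatropic shift of a boryl group around a cyclopentadiene ring.

What are you looking at on the left? A five-membered ring of carbons, running C5, C2, C9, C4, C7 and back to C5. C5 is the one saturated atom of that ring. It bears a hydrogen and the boron atom B1, and B1 bears two methyl groups, which gives boron three bonds to carbon in all. The ring's two double bonds are C2-C9 and C4-C7, while C5-C7 and C9-C4 are drawn as single bonds. C2, C9 and C4 each bear one hydrogen. C7 bears no hydrogen: it carries a phenyl ring with a chlorine atom in the meta position.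

Which ring atom receives the boron? Look at the two neighbours of C5. One is C7, with its aryl group; the other is C2, with its hydrogen, and C2 is the atom named in the new bond. As B1-C5 breaks and B1-C2 forms, what becomes of the double bonds? C2-C9 drops to a single bond, and so does C4-C7. C5-C7 rises to a double bond, and so does C9-C4.

What is new in the product? C2 is now the saturated ring atom, bearing a hydrogen and the boron with its two methyl groups, and C5 is now a doubly bonded ring carbon that bears a hydrogen alone.

Counted from the reactant at its lowest located minimum: electronic energies, gas phase, geometries from B3LYP-D3(BJ)/def2-SVP throughout. Between M06-2X/def2-TZVP and ωB97M-V/def2-TZVP this step's barrier moves by +0.7 kcal/mol: from 3.3 kcal/mol to 4.0 kcal/mol. The class's own record, 38 steps computed alike: a median move of +0.7 kcal/mol, eight of ten from 0.0 kcal/mol to +0.9 kcal/mol: this step lies inside that span. What to allow for on a next step of this class computed alike: 0.7 kcal/mol around the barrier at M06-2X/def2-TZVP with the class's median added, as in eight of ten or more of these steps. For this step the sum is 4.0 kcal/mol and the barrier at ωB97M-V/def2-TZVP 4.0 kcal/mol: 0.0 kcal/mol apart, within the allowance; with nothing added the two barriers lie 0.7 kcal/mol apart; this step is itself among the 38 steps counted.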